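Which bonds have to be made and broken in `CC[C:2]#[N+:3][O-:4].C[C:9](F)=[CH2:7]>>CC[C:2]1=[N:3][O:4][C@:9](C)(F)[CH2:7]1`?

As drawn, from left to right, this step is a 1,3-dipolar cycloaddition of a nitrile oxide to an alkene.

Two bonds form, C2-C7 and O4-C9, and no pair of bonded atoms comes apart. On the left stand two separate molecules. One is a nitrile oxide: an ethyl group sits on C2, and the chain C2, N3, O4 carries a formal positive charge on N3 and a formal negative charge on O4. The other is an alkene, with a methylene end at C7, while C9 bears a fluorine and a methyl group. On the right stands one neutral molecule, a five-membered ring that runs C2, N3, O4, C9, C7. The C2-N3 bond, drawn triple in the nitrile oxide, is drawn double in the ring, and C7-C9 drops to a single bond. C9 now bears O4, C7, the fluorine and the methyl group, and it is drawn as a stereocentre with one configuration.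

Each reaction energy is taken between the separate, relaxed molecules of the two sides; the energies are electronic, in the gas phase; only the level of the energy changes: the geometries are those of B3LYP-D3(BJ)/def2-SVP.

For this step the calculation gives a reaction energy of -45.0 kcal/mol at B3LYP/def2-SVP and of -50.4 kcal/mol at B3LYP-D3(BJ)/def2-SVP; that is a shift of -5.4 kcal/mol.

Among the 1,539 steps counted for this class, the shift has its median at -7.3 kcal/mol; -8.8 kcal/mol to -5.9 kcal/mol holds eight of ten; this step, one of those counted, lies over that span.

For a further step in this class, the class's rule gives its reaction energy at B3LYP-D3(BJ)/def2-SVP as the one at B3LYP/def2-SVP less 7.3 kcal/mol, with a margin of 1.5 kcal/mol (how far the span above reaches from its median); such a margin covers the move from one level to the other and says nothing of the error left at the second.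

This step by the rule: -45.0 kcal/mol less 7.3 kcal/mol comes to -52.3 kcal/mol; the calculation at B3LYP-D3(BJ)/def2-SVP has -50.4 kcal/mol, 1.9 kcal/mol away, outside the margin.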